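The drawing to start from is `CC(C)[C:7](C)=[O+:9][BH3-:3]>>CC(C)[C@@H:7](C)[O:9][BH2:3]`. The forecaster thought of a boron that already sat on the carbonyl oxygen as a Lewis acid, with H3 ready to swing across to C7.

The drawing itself shows this much. On the left, C7 bears a methyl group and an isopropyl group and is drawn with a double bond to O9, which carries a formal positive charge. B3 sits on O9 with a formal negative charge and three hydrogens, H3 among them. On the right, the former H3 sits on C7, O9 carries no formal charge, and B3 keeps two hydrogens. H3-C7 forms, B3-H3 breaks, and C7-O9 drops to a single bond. As drawn, from left to right, this step is a hydride shift from boron to carbon in the Lewis adduct of a borane and a carbonyl compound.

Next comes the carbon that has to take the hydrogen. The forecaster reasoned that the two alkyl groups on C7 would push electron density toward it and take a little off its appetite for a hydride. The forecaster argued that coordination to boron would polarize the carbonyl strongly, and that the hydride would then have only a short way to travel inside a complex that was already organized. From those two thoughts, a barrier was expected above that of a bare formyl group and below the usual cost of a hydride transfer between two molecules.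

The look of the transition state came from a second line of thought. The forecaster expected the step to run strongly downhill, since a strong carbon-hydrogen bond and a strong boron-oxygen bond would replace a weak dative bond and a boron-hydrogen bond. That drive should pull the transition state toward the reactant side, but the forecaster argued that the arrangement of boron, oxygen, carbon and the moving hydrogen would force both partial bonds to be well developed at once. The forecaster pictured B3-H3 stretched past its normal value and H3-C7 already close enough to count as a partial bond. It concluded that the transition state would be central.

Now for what the calculation has to say, energy coming first, and unless something else is named, an energy here is an electronic energy at ωB97M-V/def2-TZVP on geometries from B3LYP-D3(BJ)/def2-SVP in the gas phase, and a barrier is counted from the reactant at its lowest located minimum. For the step as a whole, the calculation arrives at a -31.8 kcal/mol reaction energy in electronic energy between the separate, relaxed molecules of the two sides at ωB97M-V/def2-TZVP//B3LYP-D3(BJ)/def2-SVP in the gas phase. The climb to the saddle point comes out as a barrier in electronic energy above the reactant at its lowest located minimum at ωB97M-V/def2-TZVP//B3LYP-D3(BJ)/def2-SVP in the gas phase that comes to 15.2 kcal/mol. The blind forecast of 10.0 kcal/mol for the barrier in electronic energy above the reactant at its lowest located minimum at ωB97M-V/def2-TZVP//B3LYP-D3(BJ)/def2-SVP in the gas phase came out 5.2 kcal/mol too low.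

Then the geometry, beginning with the bond that has to form. The optimised transition state has an H3-C7 distance of 2.17 Å at the transition state. The forecast of 1.50 Å for H3-C7 came out 0.67 Å too short. For scale, the finished bond appears as an H3-C7 distance of 1.10 Å at the product end of the path.

The boron side is the other half of the transfer, and it shows a B3-H3 distance of 1.23 Å at the reactant end of the path and a B3-H3 distance of 1.23 Å at the transition state. The forecast of 1.40 Å for B3-H3 came out 0.17 Å too long.

The electrons come next, and charges are IAO charges and bond orders are Wiberg bond orders in the IAO basis, at B3LYP-D3(BJ)/def2-SVP. The two bonds of the transfer stand with H3-C7 with a bond order of 0.04 at the transition state and B3-H3 with a bond order of 0.91. The two bonds around oxygen appear as C7-O9 with a bond order of 1.51 and B3-O9 with a bond order of 0.50.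

The charges are worth reading in pairs, one atom at a time. Boron carries -0.27 e on B3 at the reactant end of the path and -0.20 e on B3 at the transition state. The carbon carries 0.41 e on C7 at the reactant end of the path and 0.47 e on C7 at the transition state. The travelling hydrogen carries -0.04 e on H3 at the reactant end of the path and -0.04 e on H3 at the transition state.

What moves at the top of the climb is the next thing to look at, and the motion there comes with a single imaginary frequency of 196i cm-1. In that motion, H3-C7 makes up 99% of the stretching of the two forming and breaking bonds in the imaginary mode, and B3-H3 makes up 1% of the stretching of the two forming and breaking bonds in the imaginary mode.

That leaves the question of where the saddle point sits between the two ends. H3-C7 stands at 2% of its change in bond order at the transition state, and B3-H3 stands at 5% of its change in bond order. The two forming and breaking bonds have made 3% of their change in bond order on average. The path runs in one stage, and at the transition state, B3-H3 and H3-C7 are about equally far along. The blind forecast that the transition state would be central does not hold: the transition state is early.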